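Student: In `C([CH:6]=[CH2:9])Oc1[c:1]c(N)ccc1[C@@]1(c2c(cc(cc2)C(F)(F)F)NC1=O)O>>c1c(ccc2[C@](C(Nc12)=O)(c1c2OC[C@@H:6]([CH2:9])[c:1]2c(N)cc1)O)C(F)(F)F`, how large is the barrier, and how long is the forming bond at the transition state?

Tutor: Let us begin with the drawing. C1 is the ring carbon drawn as the radical centre, and it carries no hydrogen. One of its ring neighbours bears the amino group. The other bears the ether oxygen of the allyl chain, and the next ring carbon beyond that carries the bicyclic substituent with its hydroxyl and trifluoromethyl groups. Along the chain come the oxygen, a methylene group, then C6, which is double-bonded to the terminal carbon C9. One bond forms, C6-C1, and C9-C6 drops to a single bond. In the product, C9 is a methylene end bearing the unpaired electron.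

The step is a closure of a five-membered ring by an aryl radical at an allyl group.

The forecaster reasoned that the unpaired electron at C1 occupies an in-plane orbital with substantial s character, which should make this centre very reactive. It reasoned that replacing the alkene pi bond with a strong bond to a ring carbon should release much energy. The transition state should then be early, with a small electronic barrier. The forecaster expected freezing the rotations of the allyl chain to add a free-energy cost, partly offset by lost zero-point energy along the forming bond. The forecaster argued that an early transition state should keep the forming bond long, and that the short tether should compress it somewhat.

Now the geometry of the saddle point. The calculation gives C6-C1 measuring 2.32 Å at the transition state and C9-C6 measuring 1.34 Å at the transition state. The guess of 2.30 Å for C6-C1 came out 0.02 Å too short. For comparison, the neighbouring pictures give C9-C6 measuring 1.32 Å in the path's first minimum and C6-C1 measuring 1.52 Å at the end of the path.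

Next comes the height. Here numbers mean gas-phase free energy (298 K and 1 atm, Grimme's treatment of low modes), measured from the reactant-side minimum. A neural network potential named OrbMol v2 yielded both energies and geometries. The closure carries a 3.4 kcal/mol barrier. The blind forecast of 6.0 kcal/mol for the barrier lay 2.6 kcal/mol too high. For the whole step, the computation yields a reaction energy of -34.2 kcal/mol, from one end of the path to the other. The path began from one starting conformer. The potential approximates ωB97M-V with def2-TZVPD.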